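In `C([CH:7]=[CH2:8])Oc1c(ccc([C@H]2Oc3c(C=C2)cccc3)[c:3]1)OC>>c1ccc2C=C[C@@H](c3ccc(OC)c4OC[CH:7][CH2:8][c:3]43)Oc2c1`, the aryl radical carbon C3 has a chromenyl group on one ring neighbour and an allyloxy group on the other, and a methoxy group stands on the ring carbon next to the allyloxy carbon. C7 and C8 are the two alkene carbons of the allyl group, with C8 as its terminal methylene. The step is an attack of an aryl radical on an allyl group that makes a six-membered ring. The C8-C3 bond forms and C8-C7 becomes a single bond. The product carries its radical at C7.

From these structures one would expect a very reactive aryl radical and a strongly exothermic step. The forecaster inferred a long forming bond at the transition state. Attack at a terminal methylene should be intrinsically easy, but the short tether would have to twist so that C8 reaches the radical orbital. The forecaster judged that this twisting would add somewhat to the enthalpic barrier. It reasoned that freezing the rotations of the chain would add further to the free energy barrier.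

The source of structures and energies is a neural network potential named OrbMol v2. Barriers count from the path's first minimum, as gas-phase free energy (1 atm, 298 K, low modes after Grimme). The double bond of the allyl group shows a C8-C7 separation of 1.32 Å at the path's reactant end. How long are the two bonds at the transition state? The optimised structure shows C8-C3 of length 2.28 Å at the transition state, with a C8-C7 length of 1.35 Å in the transition structure. For the forming bond, the guess of 2.31 Å for C8-C3 is 0.03 Å longer than the calculated value. The new ring has C8-C3 measuring 1.52 Å at the path's end, with C8-C7 at 1.48 Å at the path's end.

How high is the step? The computation shows a barrier that comes to 9.4 kcal/mol. The blind forecast of 8.8 kcal/mol for the barrier lies 0.6 kcal/mol under the calculated value. This step carries a -33.0 kcal/mol reaction energy between the minima at either end. The path was traced from one starting conformer. The potential imitates ωB97M-V/def2-TZVPD.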